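Which bonds are new, which bonds change, and what does each molecule look like on the two sides of the step `C[Si](C)(C)[c:9]1c(=O)o[cH:1][cH:3][cH:2]1.FC(F)[C:8]#[CH:5]>>C[Si](C)(C)[C@@:9]12C(=O)O[C@@H:1]([CH:3]=[CH:2]1)[CH:5]=[C:8]2C(F)F`? In the pyrone `C[Si](C)(C)[c:9]1c(=O)o[cH:1][cH:3][cH:2]1`, C9 carries the trimethylsilyl group and is bonded to the carbonyl carbon of the ring, while C1 carries one hydrogen and is bonded to the ring oxygen. In the alkyne `FC(F)[C:8]#[CH:5]`, C8 carries the difluoromethyl group and C5 carries one hydrogen.

The step drawn here, read from left to right, is a Diels-Alder reaction of a 2-pyrone with an alkyne.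

The pyrone is a six-membered ring with one oxygen atom, a carbonyl group and two ring double bonds, C9-C2 and C3-C1, joined through the single bond C2-C3. The alkyne is a terminal one, with its triple bond between C8 and C5. The two molecules combine into one product, `C[Si](C)(C)[C@@:9]12C(=O)O[C@@H:1]([CH:3]=[CH:2]1)[CH:5]=[C:8]2C(F)F`. Two bonds form: C9-C8 and C1-C5. No bond breaks in the drawing. C9-C2 drops to a single bond, and C3-C1 drops to a single bond. C2-C3 rises to a double bond. C8-C5 is a double bond in the product. The new bonds join the silyl-bearing carbon to the carbon with the difluoromethyl group, and the carbon next to the ring oxygen to the alkyne carbon with the hydrogen. The product is bicyclic, with C9 and C1 as its bridgeheads. One bridge holds the carbonyl carbon and the oxygen, a second holds C2 and C3, and a third holds C8 and C5. C9 now bears silicon and three carbons, and C1 bears oxygen, two carbons and one hydrogen.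

The geometries come from B3LYP-D3(BJ)/def2-SVP and stay the same at both levels; all energies are electronic energies in the gas phase; reaction energies are differences between the separate, relaxed molecules of the two sides. For this step the calculation gives a reaction energy of -27.8 kcal/mol at B3LYP/def2-SVP and of -38.9 kcal/mol at B3LYP-D3(BJ)/def2-SVP; that is a shift of -11.1 kcal/mol. In this class, with 389 steps counted, the shift has its median at -9.0 kcal/mol; -10.6 kcal/mol to -7.8 kcal/mol holds eight of ten; this step, one of those counted, lies under that span. With a further step of this class in hand, the estimate of the reaction energy at B3LYP-D3(BJ)/def2-SVP is the value at B3LYP/def2-SVP less 9.0 kcal/mol, with a margin of 1.6 kcal/mol (how far the span above reaches from its median); the margin is on the shift between the two levels alone, not on how accurate either level is. This step by the rule: -27.8 kcal/mol less 9.0 kcal/mol comes to -36.8 kcal/mol; the value computed at B3LYP-D3(BJ)/def2-SVP is -38.9 kcal/mol, 2.1 kcal/mol away, outside the margin.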